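Let us put the step on the board: `COC(=O)[C:6]1=[CH:8][C@H:2]2C[C@@H](OC(C)=O)[C@@H:9]1[O:5][C:3]2=O>>COC(=O)[C:6]1=[CH:9][C@H](OC(C)=O)C[CH:2]=[CH:8]1.O=[C:3]=[O:5]`. On the left, C6 bears the methyl ester group and is double-bonded to C8, which carries one hydrogen. C2 stands on the other side of C8 and carries C3, the carbonyl carbon of the lactone. C9 bears O5 and is bonded to C6, and its other ring neighbour bears the acetate group. The carbon ring of the reactant has six members. O5 and C3 bridge that ring from C9 across to C2. C2-C3 and C9-O5 must both break, and C3 and O5 leave as carbon dioxide, where O5-C3 rises to a double bond. In the ring that remains, C2-C8 rises to a double bond, C6-C9 rises to a double bond, and C8-C6 drops to a single bond.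

The step drawn here, read from left to right, is a retro-Diels-Alder loss of carbon dioxide from the bicyclic adduct of a 2-pyrone and an alkene.

How high does the saddle point between these structures stand? And which number do we mean when we say "the barrier", given that one saddle point can be quoted in several kinds of energy?

We fix our convention first: the level is ωB97M-V/def2-TZVP//B3LYP-D3(BJ)/def2-SVP in the gas phase and the energies are given in electronic energy, unless something else is named; a barrier is counted from the reactant at its lowest located minimum. For the bare electronic energy, the calculation finds a barrier in electronic energy above the reactant at its lowest located minimum at ωB97M-V/def2-TZVP//B3LYP-D3(BJ)/def2-SVP in the gas phase that comes to 40.1 kcal/mol.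

That is our starting entry, and now we walk through the kinds of energy one at a time, keeping the same two structures on the board. Zero-point energy is the vibrational energy that a molecule keeps even in its lowest vibrational state. With that term included, we write down a barrier in electronic energy with zero-point energy above the reactant at its lowest located minimum at ωB97M-V/def2-TZVP//B3LYP-D3(BJ)/def2-SVP in the gas phase that comes to 37.3 kcal/mol. Enthalpy is next on the board, and there we note a barrier in enthalpy above the reactant at its lowest located minimum at ωB97M-V/def2-TZVP//B3LYP-D3(BJ)/def2-SVP in the gas phase that comes to 37.8 kcal/mol. Free energy in the harmonic treatment brings us to a barrier in free energy (harmonic, 1 atm) above the reactant at its lowest located minimum at ωB97M-V/def2-TZVP//B3LYP-D3(BJ)/def2-SVP in the gas phase that comes to 35.8 kcal/mol. Now we take the low modes after Grimme, and the entry becomes a barrier in free energy (low modes after Grimme, 1 atm) above the reactant at its lowest located minimum at ωB97M-V/def2-TZVP//B3LYP-D3(BJ)/def2-SVP in the gas phase that comes to 36.5 kcal/mol. Last we move the standard state, and the board carries a barrier in free energy (low modes after Grimme, 1 M) above the reactant at its lowest located minimum at ωB97M-V/def2-TZVP//B3LYP-D3(BJ)/def2-SVP in the gas phase that comes to 36.5 kcal/mol.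

Where does the step lead, then? The step ends with a -5.3 kcal/mol reaction energy in electronic energy between the minima at the two ends of the path at ωB97M-V/def2-TZVP//B3LYP-D3(BJ)/def2-SVP in the gas phase. The path also shows a -7.3 kcal/mol reaction energy in electronic energy between the minima at the two ends of the path at B3LYP-D3(BJ)/def2-SVP in the gas phase.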